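The bonds to be made and broken are named by the atom labels of `O=[C:6]=[CH:4]F.C1C[CH:3]=[CH:5]O1>>O=[C:6]1[C@H:4](F)[C@H:3]2CCO[C@@H:5]12`. The step drawn here, read from left to right, is a [2+2] cycloaddition of a ketene with an alkene to a cyclobutanone. Two bonds form, C4-C3 and C6-C5, and none breaks: C4-C6 and C5-C3 each drop to a single bond. One reactant, `O=[C:6]=[CH:4]F`, is a ketene: C6 is its central carbon, double-bonded to oxygen and to C4, and C4 carries one fluorine and one hydrogen. The other, `[CH:3]1=[CH:5]OCC1`, is a five-membered ring of four carbons and one oxygen, with the double bond C5-C3 in it. C5 is bonded to the ring oxygen, C3 to a ring methylene, and each carries one hydrogen. In the product `O=[C:6]1[C@H:4](F)[C@H:3]2CCO[C@@H:5]12`, a four-membered ring of C6, C4, C3 and C5 shares the bond C5-C3 with the five-membered ring, C6 is a ketone carbon, and C4, C3 and C5 are stereocentres as drawn. A barrier is counted from the separated molecules; the barriers told here are electronic energies, all at B3LYP-D3(BJ)/def2-SVP; the structures are the gas-phase ones throughout, and a solvent model is laid on them in single-point calculations. For this step the calculation gives a barrier of 10.8 kcal/mol in the gas phase and of 6.4 kcal/mol in a conductor-like polarizable continuum model of acetonitrile, a shift of -4.4 kcal/mol with the change of medium. With 72 steps of this class counted, the shifts centre on a median of -3.5 kcal/mol, with eight of ten inside -5.8 kcal/mol to -1.8 kcal/mol; this step, itself counted, lies within that span. For a further step that belongs to this class, take 3.5 kcal/mol off its barrier in the gas phase to estimate the one in the conductor-like model of acetonitrile; that estimate has a margin of 2.3 kcal/mol, the farthest that the span runs from its median; the margin is on the shift alone, not on how true the continuum model is; more than half of the median shift is margin here (2.3 kcal/mol of 3.5 kcal/mol): the direction carries to a further step, the size much less so. Worked through for this step, 10.8 kcal/mol less 3.5 kcal/mol equals 7.3 kcal/mol; in the conductor-like model of acetonitrile the calculation finds 6.4 kcal/mol, so that 0.9 kcal/mol lies between the two, inside the margin; had nothing been taken off, 4.4 kcal/mol would lie between the two.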